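The question is which bonds are new and which are gone in `CC(C)[C:7]([CH:4]=[CH2:1])=[O:6].C1[CH:9]=[CH:8]1>>CC(C)[C:7]1=[CH:4][CH2:1][C@H:9]2C[C@H:8]2[O:6]1`. On the left, `[CH2:1]=[CH:4][C:7](=[O:6])C(C)C` has an isopropyl group on the carbonyl carbon C7, which carries O6 as its carbonyl oxygen and is bonded to C4 of a vinyl group; C4 bears one hydrogen, and C1, the vinyl end, is a methylene carbon. The partner `[CH:8]1=[CH:9]C1` is cyclopropene: C9 and C8 share the ring's double bond, each bears one hydrogen, and both are bonded to the ring's methylene carbon. The step drawn here, read from left to right, is a hetero-Diels-Alder reaction of a heterodiene with an alkene. On the right stands `CC(C)[C:7]1=[CH:4][CH2:1][C@H:9]2C[C@H:8]2[O:6]1`, a bicyclic ether. Two new bonds appear in it: C1-C9 forms and O6-C8 forms. O6, C7, C4, C1, C9 and C8 make up a six-membered ring, which shares C9 and C8 with the three-membered ring. C9-C8 drops to a single bond. C7-O6 drops to a single bond, and O6 is now an ether oxygen between C7 and C8. C1-C4 drops to a single bond, and C4-C7 rises to a double bond. The isopropyl group stands on C7, next to O6, and C4 is the other carbon of the new double bond. C9 and C8 each bear one hydrogen in the product and are drawn with a defined configuration.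

The energies are electronic, in the gas phase; one set of geometries, optimised at B3LYP-D3(BJ)/def2-SVP, serves both levels; reaction energies are differences between the separate, relaxed molecules of the two sides. For this step the calculation gives a reaction energy of -50.8 kcal/mol at B3LYP/def2-SVP and of -56.5 kcal/mol at B3LYP-D3(BJ)/def2-SVP; that is a shift of -5.7 kcal/mol. Among the 174 steps counted for this class, the shift has its median at -6.8 kcal/mol; -8.8 kcal/mol to -5.6 kcal/mol holds eight of ten; this step is among those counted and lies inside that span. As to a further step of the class, take 6.8 kcal/mol off its reaction energy at B3LYP/def2-SVP to estimate the one at B3LYP-D3(BJ)/def2-SVP, allowing 2.0 kcal/mol (how far the span above reaches from its median); the margin tells how well the one level can stand in for the other in this class, not how accurate either is. For this step the rule yields -50.8 kcal/mol less 6.8 kcal/mol, that is -57.6 kcal/mol; the value computed at B3LYP-D3(BJ)/def2-SVP is -56.5 kcal/mol, 1.1 kcal/mol away, inside the margin.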